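What does a barrier do when you swap a group that takes no part in the new bonds? Start with the reaction as drawn: `Cl[C:2]([CH:7]=[CH2:8])=[CH2:5].c1coc(C[CH:9]=[O:6])c1>>Cl[C:2]1=[CH:7][CH2:8][C@@H:9](Cc2ccco2)[O:6][CH2:5]1`. Read it with me. The diene `Cl[C:2]([CH:7]=[CH2:8])=[CH2:5]` meets the aldehyde `c1coc(C[CH:9]=[O:6])c1`. Two bonds form, C8-C9 and C5-O6, so a ring of six atoms closes. C7-C2 rises to a double bond, while C8-C7, C2-C5 and C9-O6 each drop to a single bond.

Now the change. Here the 2-furyl group stands on the methylene carbon attached to C9. In the other member the dimethylcarbamoyl group takes its place, and the aldehyde is `CN(C)C(=O)C[CH:9]=[O:6]`. Where does that put the change? It sits on no atom that gains or loses a bond, one atom removed from C9. The diene stays the same.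

So what is open? Does the barrier move at all? Do the new bonds respond to the swap? Does the end of the step respond?

Take the energy question first. For everything that comes, the level is ωB97M-V/def2-TZVP//B3LYP-D3(BJ)/def2-SVP in the gas phase, the energies are given in electronic energy and a barrier is counted from the separated molecules, unless something else is named. The barrier answers at once: from the dimethylcarbamoyl member to the 2-furyl member the barrier in electronic energy above the separated molecules at ωB97M-V/def2-TZVP//B3LYP-D3(BJ)/def2-SVP in the gas phase goes down by 1.2 kcal/mol, from 25.9 kcal/mol to 24.7 kcal/mol.

Now open each member's transition state. Each is endo, with the reacting atoms in a ring of six. C9 carries the methylene that bears the varied group. The bond to ask about next is C8-C9, and then C5-O6. How long is each one, and how far has each come? You need one definition to read that: bond orders are Wiberg bond orders in the IAO basis, at B3LYP-D3(BJ)/def2-SVP. With that in hand, the two members are about the same in the C8-C9 distance, the C5-O6 distance, the mean share of their change in bond order that the two forming bonds have made and the synchronicity, all at the transition state.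

Where on the path does the saddle point stand? Here, the transition state is central in both members.

And where does the step end? You arrive at `ClC1=CC[C@@H](Cc2ccco2)OC1` in the 2-furyl member and at `CN(C)C(=O)C[C@@H]1CC=C(Cl)CO1` in the dimethylcarbamoyl member. For these two products, the reaction energy in electronic energy between the separate, relaxed molecules of the two sides at ωB97M-V/def2-TZVP//B3LYP-D3(BJ)/def2-SVP in the gas phase for the dimethylcarbamoyl member, -29.1 kcal/mol, and that for the 2-furyl member, -28.9 kcal/mol, are about the same.

Now hold the first pair of barriers beside a second pair, and judge for yourself: the barrier in electronic energy above the separated molecules at B3LYP-D3(BJ)/def2-SVP in the gas phase for the dimethylcarbamoyl member, 20.3 kcal/mol, is higher than that for the 2-furyl member, 18.6 kcal/mol.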